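Let's begin with the bonds that have to be made and broken in `N#Cc1cccc([N:2]=[N+:3]=[N-:4])c1.CS(=O)(=O)[C:8](C)=[CH2:5]>>CS(=O)(=O)[C@:8]1(C)[N:4]=[N:3][N:2](c2cccc(C#N)c2)[CH2:5]1`. What do you have to make? Two bonds form, N2-C5 and N4-C8. What do you have to break? Nothing is drawn as breaking outright: C5-C8 drops to a single bond, and N2-N3 drops to a single bond. Now look at what each new bond joins. N2 carries the benzene ring with its cyano group. C5 is the methylene end of the alkene, and C8 carries the methyl group and the methylsulfonyl group. With N2 joined to C5 and N4 joined to C8, a five-membered ring closes, made of N2, N3, N4, C8 and C5. The step drawn here, read from left to right, is a 1,3-dipolar cycloaddition of an azide to an alkene.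

Where do the structures come from? The saddle point, where the reacting atoms form a ring of five atoms, and the minima on both sides were optimised at B3LYP-D3(BJ)/def2-SVP. Every other level you meet today is a single point on those geometries. So keep two questions in mind. How high is the barrier at each level? And by how much does each value differ from the one at the level of the geometry?

The level is B3LYP-D3(BJ)/def2-SVP in the gas phase, the energies are given in electronic energy and a barrier is counted from the separated molecules, unless something else is named. The geometry's own level gives an 11.7 kcal/mol barrier at B3LYP-D3(BJ)/def2-SVP in the gas phase, in electronic energy, above the separated molecules. Now the single points, one at a time. The level whose name recalls the geometry's own gives a 19.4 kcal/mol barrier at B3LYP/6-31G(d)//B3LYP-D3(BJ)/def2-SVP in the gas phase, in electronic energy, above the separated molecules. Keep the basis set of the geometry's own level, take another functional, and you have an 11.9 kcal/mol barrier at PBE0-D3(BJ)/def2-SVP//B3LYP-D3(BJ)/def2-SVP in the gas phase, in electronic energy, above the separated molecules. Two levels remain, and they share one basis set. The first gives a 17.3 kcal/mol barrier at M06-2X/6-311+G(d,p)//B3LYP-D3(BJ)/def2-SVP in the gas phase, in electronic energy, above the separated molecules. The second gives a 17.5 kcal/mol barrier at ωB97X-D/6-311+G(d,p)//B3LYP-D3(BJ)/def2-SVP in the gas phase, in electronic energy, above the separated molecules.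

What about the far end of the path, the ring itself? Take the levels in the same order. The geometry's own level gives a -32.9 kcal/mol reaction energy at B3LYP-D3(BJ)/def2-SVP in the gas phase, in electronic energy, between the separate, relaxed molecules of the two sides. Next comes a -24.4 kcal/mol reaction energy at B3LYP/6-31G(d)//B3LYP-D3(BJ)/def2-SVP in the gas phase, in electronic energy, between the separate, relaxed molecules of the two sides. After that you have a -40.4 kcal/mol reaction energy at PBE0-D3(BJ)/def2-SVP//B3LYP-D3(BJ)/def2-SVP in the gas phase, in electronic energy, between the separate, relaxed molecules of the two sides. The remaining pair gives a -34.3 kcal/mol reaction energy at M06-2X/6-311+G(d,p)//B3LYP-D3(BJ)/def2-SVP in the gas phase, in electronic energy, between the separate, relaxed molecules of the two sides and a -34.3 kcal/mol reaction energy at ωB97X-D/6-311+G(d,p)//B3LYP-D3(BJ)/def2-SVP in the gas phase, in electronic energy, between the separate, relaxed molecules of the two sides.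

Back to the barrier, and to your second question. How large is each shift? Going from B3LYP-D3(BJ)/def2-SVP to B3LYP/6-31G(d)//B3LYP-D3(BJ)/def2-SVP, in electronic energy in the gas phase, raises the barrier, counted from the separated molecules, by 7.7 kcal/mol. Take the next level: going from B3LYP-D3(BJ)/def2-SVP to PBE0-D3(BJ)/def2-SVP//B3LYP-D3(BJ)/def2-SVP, in electronic energy in the gas phase, moves the barrier, counted from the separated molecules, by 0.2 kcal/mol: the two values count as about the same. Turn to the pair with the shared basis set: going from B3LYP-D3(BJ)/def2-SVP to M06-2X/6-311+G(d,p)//B3LYP-D3(BJ)/def2-SVP, in electronic energy in the gas phase, raises the barrier, counted from the separated molecules, by 5.6 kcal/mol. And for the remaining level, going from B3LYP-D3(BJ)/def2-SVP to ωB97X-D/6-311+G(d,p)//B3LYP-D3(BJ)/def2-SVP, in electronic energy in the gas phase, raises the barrier, counted from the separated molecules, by 5.8 kcal/mol.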